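`O=c1o[cH:4][c:2](-c2ccccc2)[cH:9][cH:6]1.C[C:7]#[CH:3]>>C[C:7]1=[CH:3][C@@H:4]2OC(=O)[C@H:6]1[CH:9]=[C:2]2c1ccccc1`

`O=c1o[cH:4][c:2](-c2ccccc2)[cH:9][cH:6]1.FC(F)(F)[C:7]#[CH:3]>>O=C1O[C@@H:4]2[C:2](c3ccccc3)=[CH:9][C@H:6]1[C:7](C(F)(F)F)=[CH:3]2`

Read from left to right, both reactions drawn here are of one class: each is a Diels-Alder reaction of a 2-pyrone with an alkyne.

The single change between the two reactions is the group on C7 of the alkyne: a methyl group in the methyl member, a trifluoromethyl group in the trifluoromethyl member. The pyrone is a six-membered ring of five carbons and one oxygen, with a carbonyl group in the ring and a phenyl substituent outside it. By the labels, the ring oxygen is bonded to C4, the carbonyl carbon is bonded to C6, and the phenyl group sits on C2. The chain C4, C2, C9, C6 is the diene, drawn with double bonds C2-C4 and C6-C9. The alkyne has the triple bond C7-C3, and C3 carries a hydrogen. In both members two bonds form, C6-C7 and C4-C3, and no bond breaks. In the same step, C7-C3 drops to a double bond, C2-C4 and C6-C9 each drop to a single bond, and C9-C2 rises to a double bond. The changed group thus stands directly on a reacting atom: C7 gains the new bond to C6. Each product is a bridged bicyclic lactone. Its ester bridge of ring oxygen and carbonyl carbon spans C4 and C6, and it keeps the double bonds C7-C3 and C9-C2.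

All barriers here are electronic energies in the gas phase; either member's barrier starts from the separated molecules; which barrier is the lower is said only for gaps over 1.0 kcal/mol; one set of geometries, from B3LYP-D3(BJ)/def2-SVP, serves both levels. For the methyl member the barrier at B3LYP-D3(BJ)/def2-SVP is 17.8 kcal/mol, for the trifluoromethyl member it is 14.9 kcal/mol: the two lie 2.9 kcal/mol apart, and the trifluoromethyl member has the lower barrier. At B3LYP-D3(BJ)/def2-TZVP, the methyl member has a barrier of 20.7 kcal/mol and the trifluoromethyl member one of 18.6 kcal/mol; the trifluoromethyl member's is the lower by 2.1 kcal/mol. The barriers move by +2.9 kcal/mol for the methyl member and by +3.7 kcal/mol for the trifluoromethyl member between B3LYP-D3(BJ)/def2-SVP and B3LYP-D3(BJ)/def2-TZVP; the trifluoromethyl member's barrier less the methyl member's makes a gap of -2.9 kcal/mol before the change and of -2.1 kcal/mol after, a move of 0.8 kcal/mol. Across 533 counted pairs of 315 reactions in this class, by size, the median move is 3.7 kcal/mol for a barrier and 0.5 kcal/mol for a gap, and eight gaps of ten move by 1.0 kcal/mol or less; of the 344 pairs whose gap is called at B3LYP-D3(BJ)/def2-SVP, the order is kept at B3LYP-D3(BJ)/def2-TZVP by 296, turned round by none and too close to call for 48; this pair is among those counted. As for a further pair of this class, the estimate of the gap at B3LYP-D3(BJ)/def2-TZVP is the gap at B3LYP-D3(BJ)/def2-SVP, to within 1.0 kcal/mol in eight cases of ten; against a gap's 0.5 kcal/mol, a barrier's own median move is 3.7 kcal/mol: twice as much or more; the 1.0 kcal/mol comes from the spread of the gaps' moves and holds nothing of the error of either level. For this pair the gap's move is 0.8 kcal/mol: within the 1.0 kcal/mol of eight in ten; the order of the two holds, with the trifluoromethyl member the lower at B3LYP-D3(BJ)/def2-SVP as at B3LYP-D3(BJ)/def2-TZVP.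

How often such an estimate holds was counted on some computed cases of the class; for further cases it may hold less often.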